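The bonds to be made in `[F:9][C:7][F:3].C[C:2]#[C:4]C>>C[C:2]1=[C:4](C)[C@:7]1([F:9])[F:3]` are C7-C2 and C7-C4, and none has to be broken. Both new bonds end on C7. The third change sits between the two alkyne carbons: the triple bond C2-C4 drops to a double bond.

I read the partners one at a time. The carbene `[F:9][C:7][F:3]` is a single carbon, C7, drawn with two bonds, one to F9 and one to F3. The alkyne `C[C:2]#[C:4]C` is a four-carbon chain with the triple bond in the middle, between C2 and C4, and one methyl group on each of those carbons. The two ends of the alkyne carry the same group, so the addition leads to one constitution.

Now the bookkeeping on the drawing. C7 starts with two bonds and ends with four: to F9, F3, C2 and C4. C2 starts with three bonds to C4 and one to its methyl group; it ends with two to C4, one to its methyl group and one to C7, which again makes four. C4 counts out identically.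

The product `C[C:2]1=[C:4](C)[C:7]1([F:9])[F:3]` has a three-membered ring with one double bond in it. The ring atoms are C2, C4 and C7: the two methyl groups stay on the double bond, and both fluorines stay on the ring carbon that carries no methyl group. Every atom of the two partners ends up in the product, with no by-product to deal with. The hydrogens all sit on the methyl groups, and neither methyl group takes part in any bond change. What the drawing leaves open is the height of the pass from the two partners to the product.

No structure was relaxed in a solvent: each number there rests on single points at the gas-phase geometries and is set against the gas phase; energies are electronic, at B3LYP-D3(BJ)/def2-SVP, the barrier counted from the complex of the two partners; 0.5 kcal/mol or less counts as about the same. The calculation gives this addition a barrier of 6.2 kcal/mol in the gas phase. In acetonitrile the conductor-like model lowers the barrier by 0.2 kcal/mol and SMD lowers it by 1.0 kcal/mol: the first counts as about the same as in the gas phase. In toluene the conductor-like model lowers the barrier by 0.1 kcal/mol and SMD lowers it by 1.0 kcal/mol: the first counts as about the same as in the gas phase. Acetonitrile and toluene leave the barrier about where the other does, 0.1 kcal/mol apart, both in the conductor-like model. The charges are IAO charges. The labelled atoms are the carbene carbon C7 with its two fluorines F9 and F3 and the alkyne carbons C2 and C4; at them C7-C2 and C7-C4 form and C2-C4 drops to a double bond. At the transition state the labelled atoms bear about as much charge, signs aside, as at the reactant end of the path. Of every 100 steps computed alike whose labelled atoms bear about as much charge, signs aside, at the transition state, acetonitrile in the conductor-like model lowers the barrier in 51, leaves it about the same in 33 and raises it in 16: this step is one of the 33 with about the same barrier; in SMD acetonitrile lowers this step's barrier.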